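The question: what happens in the step `Br[C:2](=[CH2:9])[CH:6]=[O:4].CCO[CH:5]=[CH2:7]>>CCO[C@@H:5]1[CH2:9][C:2](Br)=[CH:6][O:4][CH2:7]1`, and how high is its barrier?

In the unsaturated aldehyde, C2 carries the bromine atom. C2 is doubly bonded to the methylene end C9 and singly bonded to C6, the aldehyde carbon, and C6 is doubly bonded to O4. The atoms C9, C2, C6 and O4 thus make an open chain of four atoms with a double bond at each end. C9 bears two hydrogens, and C6 bears one. In the enol ether, the ethoxy group sits on C5, and C5 is doubly bonded to the methylene end C7, which bears two hydrogens.

The chain has two ends, C9 and O4, and the enol ether offers two carbons, C5 and C7. The product as drawn shows how they pair up: C9 is joined to C5, the carbon with the ethoxy group, and O4 is joined to C7. Two bonds form, C9-C5 and O4-C7, and no bond breaks outright. Each of the three drawn double bonds drops to a single bond: C9-C2, C6-O4 and C5-C7. C2-C6 rises to a double bond, so the new double bond lies inside the former chain and carries the bromine atom on C2.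

The product ring holds six atoms, five carbons and one oxygen, running C5, C9, C2, C6, O4, C7 and back to C5. The ethoxy group stays on C5, now a stereocentre as drawn. The transition state is exo, with the reacting atoms in a ring of six atoms. What remains is the height of the barrier to this ring closure.

Energies are electronic, at B3LYP-D3(BJ)/def2-SVP; the barrier is counted from the complex of the two partners; each number in a solvent rests on single points at the gas-phase geometries and is set against the gas phase; 0.5 kcal/mol or less counts as about the same. The ring closure has a barrier of 29.9 kcal/mol in the gas phase. With the conductor-like model, acetonitrile lowers the barrier by 0.5 kcal/mol; toluene lowers it by 0.2 kcal/mol: both count as about the same as in the gas phase. With SMD, acetonitrile lowers the barrier by 1.1 kcal/mol; toluene lowers it by 0.6 kcal/mol. For acetonitrile SMD leaves the barrier 0.6 kcal/mol below the conductor-like model's, the larger of the two gaps between the models. Charges are IAO charges. The labelled atoms are C9, C2, C6 and O4 of the aldehyde and C5 and C7 of the enol ether: at them C9-C5 and O4-C7 form, C9-C2, C6-O4 and C5-C7 each drop to a single bond, and C2-C6 rises to a double bond. The labelled atoms bear 0.30 e less charge, whatever its sign, at the transition state than at the reactant end of the path. Of every 100 steps computed alike whose labelled atoms bear over 0.10 e less charge, signs aside, at the transition state, acetonitrile in the conductor-like model lowers the barrier in 31, leaves it about the same in 38 and raises it in 31: this step is one of the 38 with about the same barrier; in SMD acetonitrile lowers this step's barrier.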